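What exactly changes between the atoms of this molecule on its way to the two products?

Start with the groups on the reacting atoms, which can be read straight off the drawing: `C[CH2:4][C:9](=[O:1])[N-:2][N+:8](C)(C)C>>C[CH2:4][N:2]=[C:9]=[O:1].C[N:8](C)C`. The step drawn here, read from left to right, is a Curtius-type rearrangement of an N-acyl aminimide, the carbon group passing from the acyl carbon to nitrogen as the tertiary amine leaves.

In the reactant, `C[CH2:4][C:9](=[O:1])[N-:2][N+:8](C)(C)C`, C9 carries a doubly bonded O1, the ethyl group through its methylene carbon C4, and N2. N2 bears a formal negative charge and is joined to N8, which bears a formal positive charge and three methyl groups. On the product side stand two separate molecules: ethyl isocyanate, `C[CH2:4][N:2]=[C:9]=[O:1]`, and trimethylamine, `C[N:8](C)C`, whose nitrogen is N8. C4-N2 forms, a new bond that puts the ethyl group on nitrogen. C4-C9 breaks, and N2-N8 breaks. C9-N2 rises to a double bond. In the isocyanate, C9 is doubly bonded to N2 and to O1. Neither product carries a formal charge.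

A reaction energy is the difference between the separate, relaxed molecules of the two sides; one set of geometries, optimised at B3LYP-D3(BJ)/def2-SVP, serves both levels; the comparison is of electronic energies in the gas phase. This step's reaction energy reads -18.1 kcal/mol at B3LYP-D3(BJ)/def2-SVP and -15.1 kcal/mol at ωB97M-V/def2-TZVP; that is a shift of +3.0 kcal/mol. Over 33 counted steps of this class, the shift has a median of +3.1 kcal/mol, eight of ten from +2.3 kcal/mol to +3.3 kcal/mol; this step, one of those counted, lies inside that span. On a further step of the class, add 3.1 kcal/mol to the value at B3LYP-D3(BJ)/def2-SVP, and the result estimates that step's reaction energy at ωB97M-V/def2-TZVP, give or take 0.8 kcal/mol (how far that span reaches from its median); it is the shift's spread that the margin measures: how near either level comes to the true value is another matter. Worked on this step, -18.1 kcal/mol plus 3.1 kcal/mol makes -15.0 kcal/mol; the value computed at ωB97M-V/def2-TZVP is -15.1 kcal/mol; the two values lie 0.1 kcal/mol apart, inside the margin; the rule aside, 3.0 kcal/mol separates the value at B3LYP-D3(BJ)/def2-SVP from the value at ωB97M-V/def2-TZVP.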